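`CC(C)(C)[S@@:2](=[O:3])[S:8][CH2:5]c1ccccc1F`

The bonds to be made and broken are H5-O3, H5-C5 and S8-S2, in `CC(C)(C)[S@@:2](=[O:3])[S:8][CH2:5]c1ccccc1F>>CC(C)(C)[S:2][OH:3].Fc1ccccc1[CH:5]=[S:8]`. As drawn, from left to right, this step is a syn elimination of a thiosulfinate over five centres, giving a thiocarbonyl compound and a sulfenic acid. The starting molecule holds two sulfur atoms joined to each other. S2 carries a tert-butyl group and a double bond to O3, and it is drawn with a fixed configuration. S8 is the neighbouring sulfur, with one single bond to S2 and one to C5. C5 is a benzylic methylene carbon with two hydrogens, one of them named H5, and it is attached to a benzene ring. That ring carries a fluorine on the carbon next to the one bearing C5. At the saddle point the reacting atoms form a ring of five atoms: O3, S2, S8, C5 and H5. On the carbon side, H5-C5 breaks. On the oxygen side, H5-O3 forms. S8-S2 breaks as well, and this divides the starting molecule into two product molecules. S2-O3 drops to a single bond, and C5-S8 rises to a double bond. In the sulfenic acid, O3 now bears the former H5 and S2, and S2 bears O3 and the tert-butyl group. In the thiocarbonyl compound, S8 is a terminal sulfur, double-bonded to C5, and C5 bears the fluorine-carrying ring and one hydrogen. Harmonic frequencies, geometries and energies all come from B3LYP-D3(BJ)/def2-SVP; an ideal gas, 1 atm, 298.15 K; both barriers are heights above the reactant at its lowest located minimum; throughout this class one molecule passes through the saddle point. A Gibbs free energy of activation adds to the electronic barrier the changes in zero-point energy, thermal enthalpy and, times minus the temperature, entropy. This step's barrier is 15.1 kcal/mol in electronic energy and 12.1 kcal/mol in free energy: a correction of -3.0 kcal/mol. -3.2 kcal/mol is the median correction over 96 of the class's steps, and -4.1 kcal/mol to -2.8 kcal/mol holds four in five of them; the step told here lies inside that range. A margin of 0.9 kcal/mol around the electronic barrier less 3.2 kcal/mol took in at least four in five of these steps: keep it for a further step. For this step the median correction gives 11.9 kcal/mol, the computed barrier 12.1 kcal/mol: a gap of 0.2 kcal/mol, inside the margin. The def2-SVP basis is too small for the bonds of oxidised sulfur. B3LYP-D3(BJ)/def2-SVP puts this step's electronic barrier too low: on the same geometries ωB97M-V/def2-TZVP gives 24.8 kcal/mol.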